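A: Start with the drawing, `C[c:4]1[cH:1]o[c:8](N)[c:5]1C`. It is a five-membered ring with one oxygen. C8 sits next to that oxygen and carries the amino group. C1 sits on the other side of the oxygen and carries only a hydrogen. C5 and C4 each hold a methyl group.

B: And the product?

A: `C[C:4]1=[C:5](C)[C:8]2(N)O[CH:1]21`. The bond C8-C1 forms across the ring. With the oxygen these two carbons now make a ring of three atoms, and with C5 and C4 they make a ring of four. C8-C5 drops to a single bond, C5-C4 rises to a double bond, and C4-C1 drops to a single bond. Nothing is broken.

B: What would one expect from the drawings alone?

A: The forecaster reasoned that the reactant would give up the stabilization of its cyclic conjugated ring. It reasoned that the product would carry the cost of two small fused rings. The forecaster argued that the amino group could not offset this, and from these two costs it guessed the height of the barrier. The forecaster judged that the product should lie high above the reactant, so that the transition state should be late. It expected the new bond to form smoothly along a single coordinate, in one stage, with no intermediate.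

B: Then let us walk the path. Conventions, please.

A: For the energies, what follows is electronic energy at B3LYP-D3(BJ)/def2-SVP in the gas phase wherever nothing else is named, with each barrier counted from the minimum at the reactant end of the path. For the bonds, bond orders are Wiberg bond orders in the IAO basis and charges are IAO charges.

B: Where do C8 and C1 stand near the start of the stretch?

A: The calculation gives a point there: 23% into the stretch of the path in which the bonds change, the electronic energy at B3LYP-D3(BJ)/def2-SVP in the gas phase stands at 86.8 kcal/mol above the minimum at the reactant end of the path; C8-C1 is 1.94 Å long (bond order 0.32).

B: How high is the top?

A: The calculation gives a barrier of 87.6 kcal/mol in electronic energy above the minimum at the reactant end of the path at B3LYP-D3(BJ)/def2-SVP in the gas phase. Beside it stands a barrier of 85.2 kcal/mol in electronic energy above the minimum at the reactant end of the path at ωB97M-V/def2-TZVP//B3LYP-D3(BJ)/def2-SVP in the gas phase.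

B: So what became of the guessed height?

A: On the height, the blind forecast of 65.0 kcal/mol for the barrier in electronic energy above the minimum at the reactant end of the path at B3LYP-D3(BJ)/def2-SVP in the gas phase came out 22.6 kcal/mol too low.

B: Where on the path does the top lie?

A: According to the calculation, the transition state lies at 36% of the stretch of the path in which the bonds change. On its position, the blind forecast that the transition state would be late does not hold: judged by how far the bond changes have come, the transition state is central.

B: Now look at the distance across the ring at the product end.

A: There the calculation finds this: 98% into the stretch of the path in which the bonds change, the electronic energy at B3LYP-D3(BJ)/def2-SVP in the gas phase stands at 71.7 kcal/mol above the minimum at the reactant end of the path; C8-C1 is 1.51 Å long (bond order 0.88).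

B: And does anything interrupt the way between?

A: On the shape of the path, the blind forecast that the path would run in one stage holds: the path runs in one stage.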